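`C[C:8]([CH:3]=[CH2:6])=[CH2:4].COC(=O)[CH:2]=[CH2:7]`

What does exchanging the methyl group on C8 of the diene `[CH2:6]=[CH:3][C:8](=[CH2:4])C` for the chlorine of `C=CC(=C)Cl` do to the barrier of the cycloaddition with `[CH2:7]=[CH:2]C(=O)OC`?

Begin with the structures as drawn. The ester group sits on C2, one carbon of the alkene, and C7 is the methylene end of that same double bond. The diene has two methylene ends, C4 and C6, with C8 and C3 between them. In both members C6-C7 and C4-C2 form, C3-C8 rises to a double bond, and C6-C3, C8-C4 and C7-C2 each drop to a single bond. The drawn product has a six-membered ring made of C2, C4, C8, C3, C6 and C7. The one change sits on C8, an inner carbon of the diene. C8 forms no new bond, and it is bonded directly to C4, which does. In the product, `COC(=O)[C@@H:2]1[CH2:7][CH2:6][CH:3]=[C:8](C)[CH2:4]1` for methyl and `COC(=O)[C@@H:2]1[CH2:7][CH2:6][CH:3]=[C:8](Cl)[CH2:4]1` for chloro, C4 stands between the carbon with the ester group and the carbon with the varied group.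

From these structures the forecaster reasoned that the diene would supply the electrons and the ester-bearing alkene would accept them. It reasoned that the barrier should depend on how well the group on C8 feeds electron density into the diene ends, C4 in particular. The forecaster judged that a methyl group would donate with no opposing pull. The forecaster pictured chlorine as ambivalent: its lone pairs would donate, and its inductive withdrawal would lower the electron availability of the whole diene. The forecaster concluded that the net effect of chlorine on reactivity would be weaker than that of methyl. The forecaster expected the methyl member to have the lower barrier and put a figure on the gap.

For the energies, the level is ωB97M-V/def2-TZVP//B3LYP-D3(BJ)/def2-SVP in the gas phase and the energies are given in electronic energy, unless something else is named; a barrier is counted from the separated molecules. Each member's transition state is the exo one; the endo paths are not compared here. Now the direction of the change. The blind forecast that the methyl member would have the lower barrier does not hold: the barrier in electronic energy above the separated molecules at ωB97M-V/def2-TZVP//B3LYP-D3(BJ)/def2-SVP in the gas phase for the chloro member, 17.2 kcal/mol, is lower than that for the methyl member, 18.4 kcal/mol. In the calculation, the barrier in electronic energy above the separated molecules at ωB97M-V/def2-TZVP//B3LYP-D3(BJ)/def2-SVP in the gas phase of the chloro member lies 1.2 kcal/mol below that of the methyl member. The blind forecast of 1.5 kcal/mol for the gap by which the methyl member would lie below the other, both barriers taken in electronic energy above the separated molecules at ωB97M-V/def2-TZVP//B3LYP-D3(BJ)/def2-SVP in the gas phase, came out 2.7 kcal/mol too large.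

Next come the transition states, and the two new bonds C6-C7 and C4-C2, the second of which ends on the carbon beside the varied group. Charges are IAO charges and bond orders are Wiberg bond orders in the IAO basis, at B3LYP-D3(BJ)/def2-SVP. Setting the two saddle points side by side, the two members are about the same in the share of its change in bond order that C6-C7 has made, the share of its change in bond order that C4-C2 has made, the charge on C6, the charge on C4, the charge on C7 and the charge on C2, all at the transition state. On the place of the saddle point along the path, the transition state is early in both members.

At the end of the step stand the two ring products, and the reaction energy in electronic energy between the separate, relaxed molecules of the two sides at ωB97M-V/def2-TZVP//B3LYP-D3(BJ)/def2-SVP in the gas phase for the methyl member, -47.1 kcal/mol, and that for the chloro member, -48.0 kcal/mol, are about the same. Last comes the level used for the geometries: the barrier in electronic energy above the separated molecules at B3LYP-D3(BJ)/def2-SVP in the gas phase for the methyl member, 11.6 kcal/mol, and that for the chloro member, 10.9 kcal/mol, are about the same.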